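`C[N:9]=[N+:7]=[N-:8].NC(=O)[CH:6]=[CH2:4]`

What does swapping the methyl group on N9 of the azide for a vinyl group do to its cycloaddition with the alkene?

Let us begin with the drawing, before any energy. The reaction of the methyl member is `C[N:9]=[N+:7]=[N-:8].NC(=O)[CH:6]=[CH2:4]>>C[N:9]1[N:7]=[N:8][C@H:6](C(N)=O)[CH2:4]1`. The azide chain runs N9, N7, N8. The alkene `[CH2:4]=[CH:6]C(N)=O` offers two carbons: C6, which carries the amide group, and C4, a bare methylene end. N9-C4 and N8-C6 form, and these two new bonds close a ring of five atoms: N9, N7, N8, C6 and C4. C4-C6 and N9-N7 each drop to a single bond. The one change is the group on N9: methyl in `C[N:9]=[N+:7]=[N-:8]`, vinyl in `C=C[N:9]=[N+:7]=[N-:8]`. That group sits directly on a reacting atom, at one end of the new N9-C4 bond.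

The forecaster reasoned that the amide group would make the alkene draw electrons from the azide. The forecaster thought a methyl group would leave the azide's occupied orbital high in energy and concentrated on the nitrogens. It reasoned that a vinyl group would conjugate with the azide and spread that orbital onto its own carbons. The forecaster expected this to weaken the donation into the alkene. It also expected a small distortion cost at N9. The forecaster concluded that the methyl member would have the lower barrier. It guessed a size for the gap as well.

Now the energies. Unless something else is named, an energy here is an electronic energy at ωB97M-V/def2-TZVP on geometries from B3LYP-D3(BJ)/def2-SVP in the gas phase, and a barrier is counted from the separated molecules. On the direction of the effect, the blind forecast that the methyl member would have the lower barrier holds: the barrier in electronic energy above the separated molecules at ωB97M-V/def2-TZVP//B3LYP-D3(BJ)/def2-SVP in the gas phase for the vinyl member, 16.6 kcal/mol, is higher than that for the methyl member, 14.2 kcal/mol. The blind forecast of 1.5 kcal/mol for the gap by which the methyl member would lie below the other, both barriers taken in electronic energy above the separated molecules at ωB97M-V/def2-TZVP//B3LYP-D3(BJ)/def2-SVP in the gas phase, came out 0.9 kcal/mol too small, which counts as a hit. Stated as one gap, the barrier in electronic energy above the separated molecules at ωB97M-V/def2-TZVP//B3LYP-D3(BJ)/def2-SVP in the gas phase of the vinyl member lies 2.4 kcal/mol above that of the methyl member.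

Next, let us look inside the two transition states. By bond order is meant the Wiberg bond order in the IAO basis, by charge the IAO charge, at B3LYP-D3(BJ)/def2-SVP. The changed group stands on N9. The bond to ask about next is N9-C4, with N8-C6 as its partner. N9-C4 and N8-C6 are about equally far along at the transition state of the vinyl member. For the evenness of the two new bonds, the synchronicity at the transition state of the vinyl member, 0.93, is larger than that at the transition state of the methyl member, 0.87. The charge on N9 itself comes to -0.17 e on N9 at the transition state of the methyl member and -0.15 e on N9 at the transition state of the vinyl member. Across the remaining measures, the two members are about the same in the mean share of their change in bond order that the two forming bonds have made, the charge on N8, the charge on C4 and the charge on C6, all at the transition state. Along the path, the transition state is early in both members.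

Each reaction ends in a ring of five atoms, `CN1C[C@@H](C(N)=O)N=N1` and `C=CN1C[C@@H](C(N)=O)N=N1`. For those two end points, the reaction energy in electronic energy between the separate, relaxed molecules of the two sides at ωB97M-V/def2-TZVP//B3LYP-D3(BJ)/def2-SVP in the gas phase for the vinyl member, -35.2 kcal/mol, is lower than that for the methyl member, -33.7 kcal/mol. Finally, for comparison, the barrier in electronic energy above the separated molecules at B3LYP-D3(BJ)/def2-SVP in the gas phase for the vinyl member, 10.3 kcal/mol, is higher than that for the methyl member, 9.0 kcal/mol.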